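`C=C(C[CH:9]=[O:5])[C:8](C)([OH:4])[CH3:2]`

C9-C2 and O5-H4 have to be made and C2-C8 and O4-H4 have to be broken in `C=C(C[CH:9]=[O:5])[C:8](C)([OH:4])[CH3:2]>>C=C(C[CH:9]([OH:5])[CH3:2])[C:8](C)=[O:4]`, but what does this step actually do to the molecule? The class of this step gathers steps that start from one molecule, drawn from two public data sets and recomputed alike, in each of which, as here, a carbon-carbon bond forms, a hydrogen-oxygen bond forms, a carbon-carbon bond breaks, a hydrogen-oxygen bond breaks, a carbon-oxygen single bond becomes a double bond and a carbon-oxygen double bond becomes a single bond. Membership goes by the changing bonds and by which of them share an atom, not by what else the molecule bears; the largest member has 10 non-hydrogen atoms.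

Start with the reactant, one open-chain molecule. C9 is an aldehyde carbon: it bears a hydrogen, a double bond to O5, and a methylene group that links it to an alkene carbon with a terminal methylene group of its own. That alkene carbon also bears C8, a tertiary alcohol carbon, and C8 carries O4 with its hydrogen H4, the methyl group C2 and a second methyl group. In the step, C2-C8 breaks and C9-C2 forms, which hands the methyl group C2 from C8 over to C9. O4-H4 breaks and O5-H4 forms, which hands H4 from O4 over to O5. C8-O4 rises to a double bond and C9-O5 drops to a single bond. At the saddle point the reacting atoms form a ring of six atoms. In the product, C9 is a secondary alcohol carbon bearing O5 as a hydroxyl group, the methyl group C2 and its hydrogen, and C8 is a ketone carbon.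

Counted from the minimum at the reactant end of the path: electronic energies, gas phase, geometries from B3LYP-D3(BJ)/def2-SVP throughout. The barrier of this step: 68.8 kcal/mol at M06-2X/def2-TZVP; 69.3 kcal/mol at ωB97M-V/def2-TZVP; the move, +0.5 kcal/mol. Eight of ten of the 178 steps of its class computed alike show a move between -0.5 kcal/mol and +2.2 kcal/mol, with a median of +0.4 kcal/mol: this step lies inside that span. In the median the class hardly moves, by +0.4 kcal/mol: what matters is the allowance; for a next step computed alike expect the barrier at ωB97M-V/def2-TZVP within 1.8 kcal/mol of its barrier at M06-2X/def2-TZVP plus the class's median: eight of ten or more of the counted steps lay inside. If nothing is added, this step's barrier at M06-2X/def2-TZVP is 0.5 kcal/mol off the one at ωB97M-V/def2-TZVP; the sum with the median, 69.2 kcal/mol, is 0.1 kcal/mol off, within the allowance. The 178 steps counted include this step.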